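What does this sulfur ring turn into when it comes apart, and how high is the barrier on the way?

Let us read the groups off the drawing, with the whole reaction in front of us: `CC(C)O[C:5]1=[CH:6][CH2:7][S:9](=O)(=O)[C@@H:4]1C>>CC(C)O/[C:5]([CH:6]=[CH2:7])=[CH:4]/C.O=[S:9]=O`. On the left stands a ring of five atoms: C4, C5, C6, C7 and S9. S9 carries two oxygen atoms, each joined to it by a double bond, and it is tied into the ring through two carbons, C4 and C7. C4 bears a methyl group and one hydrogen, and it is a stereocentre. C7 is a methylene carbon with two hydrogens. Next to C4 stands C5, which bears the isopropoxy group through its oxygen, and C5 is joined to C6 by the one carbon-carbon double bond of the ring. C6 carries one hydrogen and links C5 to C7.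

Now go to the right side, atom by atom. S9 stands apart from the carbons with its two oxygens, as sulfur dioxide. What stays behind is an open chain running C7, C6, C5, C4, with the methyl group still on C4 and the isopropoxy group still on C5.

So what has to change? C7-S9 breaks, and C4-S9 breaks. C7-C6 rises to a double bond, and C5-C4 rises to a double bond. C6-C5 drops to a single bond. The stereocentre at C4 is gone in the product, where C4 is a carbon of a double bond with one hydrogen and the methyl group. All five changes belong to one step, with one saddle point between the ring and the two products.

How high is that saddle point?

No structure was relaxed in a solvent: each number there rests on single points at the gas-phase geometries and is set against the gas phase; energies are electronic, at B3LYP-D3(BJ)/def2-SVP, the barrier counted from the minimum at the reactant end of the path; 0.5 kcal/mol or less counts as about the same. The step has a barrier of 21.2 kcal/mol in the gas phase. For acetonitrile, the conductor-like model raises the barrier by 0.2 kcal/mol; SMD raises it by 0.3 kcal/mol: both count as about the same as in the gas phase. For toluene, the conductor-like model raises the barrier by 0.2 kcal/mol; SMD raises it by 0.4 kcal/mol: both count as about the same as in the gas phase. Acetonitrile and toluene leave the barrier about where the other does, 0.0 kcal/mol apart, both in the conductor-like model. By charge is meant the IAO charge. The labelled atoms are C4, C5, C6, C7 and S9 of the ring as drawn: at them C7-S9 and C4-S9 break, C7-C6 and C5-C4 rise to double bonds, and C6-C5 drops to a single bond. Signs aside, the labelled atoms bear 0.63 e less charge at the transition state than at the reactant end of the path. In every 100 steps computed alike whose labelled atoms bear over 0.10 e less charge, signs aside, at the transition state, acetonitrile in the conductor-like model lowers the barrier in 31, raises it in 33 and leaves it about the same in 36: this step belongs to the 36 with about the same barrier; in SMD acetonitrile leaves this step's barrier about the same. B3LYP-D3(BJ)/def2-SVP puts this step's gas-phase barrier too low: on the same geometries ωB97M-V/def2-TZVP gives 37.3 kcal/mol.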